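Two new bonds have to be made in `CS/[CH:8]=[CH:3]/[CH:6]=[CH2:9].c1cc(C[CH:4]=[O:2])co1>>CS[C@H:8]1[CH:3]=[CH:6][CH2:9][C@@H:4](Cc2ccoc2)[O:2]1`: C9-C4 and C8-O2. The step drawn here, read from left to right, is a hetero-Diels-Alder reaction of a diene with a heterodienophile. No bond on the drawing breaks outright, yet the bonding changes all the way round the new ring. C4-O2, the carbon-oxygen double bond of the aldehyde, drops to a single bond. C9-C6 drops to a single bond, and so does C3-C8, while C6-C3 rises to a double bond. C8 carries the sulfur, and C4 carries the methylene group that leads to the furan. Counting round from O2 through C8, C3, C6, C9 and C4 gives a product ring of six atoms. The transition state in the calculation is the endo one, with the reacting atoms in a ring of six.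

A synthetic chemist wants one figure from all this: the barrier. But which figure? How high is it, from what starting point is it counted, and how far does it move when the same structures go to another method? To fix the terms, energies are given in electronic energy at ωB97M-V/def2-TZVP//B3LYP-D3(BJ)/def2-SVP in the gas phase and a barrier is counted from the separated molecules, unless something else is named. The calculation gives a barrier of 18.7 kcal/mol in electronic energy above the separated molecules at ωB97M-V/def2-TZVP//B3LYP-D3(BJ)/def2-SVP in the gas phase. The two partners can also meet as a complex before they react, and from that start the calculation puts a barrier of 23.5 kcal/mol in electronic energy above the complex of the two partners at ωB97M-V/def2-TZVP//B3LYP-D3(BJ)/def2-SVP in the gas phase. Both figures belong to one saddle point.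

How far apart do the two zeros lie at the level of the geometries? Counted from the complex of the two partners the barrier in electronic energy at B3LYP-D3(BJ)/def2-SVP in the gas phase is 7.2 kcal/mol higher than counted from the separated molecules. The depth of the complex is no sharp number here: in a double-zeta basis close partners borrow each other's basis functions, and that lowers both the complex and the transition state by a few kcal/mol against the separated molecules.

Now the starting point stays at the separated molecules, and the method is what changes. On the geometries optimised at B3LYP-D3(BJ)/def2-SVP, the saddle point's and those of the minima on both sides, the barrier in electronic energy above the separated molecules in the gas phase comes to 12.4 kcal/mol at B3LYP-D3(BJ)/def2-SVP, 14.0 kcal/mol at PBE0-D3(BJ)/def2-TZVP, 19.7 kcal/mol at ωB97X-D/def2-TZVP and 18.7 kcal/mol at ωB97M-V/def2-TZVP. Take two of those numbers against the geometry's own. Set against B3LYP-D3(BJ)/def2-SVP, PBE0-D3(BJ)/def2-TZVP//B3LYP-D3(BJ)/def2-SVP raises the barrier, counted from the separated molecules, by 1.6 kcal/mol; both barriers are in electronic energy in the gas phase. The second comparison runs the same way: set against B3LYP-D3(BJ)/def2-SVP, ωB97X-D/def2-TZVP//B3LYP-D3(BJ)/def2-SVP raises the barrier, counted from the separated molecules, by 7.3 kcal/mol; both barriers are in electronic energy in the gas phase.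

Where does the step lead? The step has a -19.2 kcal/mol reaction energy in electronic energy between the minima at the two ends of the path at ωB97M-V/def2-TZVP//B3LYP-D3(BJ)/def2-SVP in the gas phase. The same path shows a -16.7 kcal/mol reaction energy in electronic energy between the minima at the two ends of the path at B3LYP-D3(BJ)/def2-SVP in the gas phase.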